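`C/[N+:7]([O-:5])=[CH:3]/c1ccccc1F.C1[CH:9]=[CH:8]1`

A methyl group and the oxygen O5 sit on N7 of the nitrone `C/[N+:7]([O-:5])=[CH:3]/c1ccccc1F`, and C3 bears one hydrogen and a phenyl ring with a fluorine on the ring carbon next to the point of attachment. In the cyclopropene `C1[CH:9]=[CH:8]1`, C9 and C8 each bear one hydrogen, and a methylene group bridges them. The reaction as drawn is `C/[N+:7]([O-:5])=[CH:3]/c1ccccc1F.C1[CH:9]=[CH:8]1>>C[N:7]1[O:5][C@@H:8]2C[C@@H:9]2[C@H:3]1c1ccccc1F`. As drawn, from left to right, this step is a 1,3-dipolar cycloaddition of a nitrone to an alkene.

N7 carries the formal plus charge and O5 the formal minus charge. Two bonds form: C3-C9 joins the aryl-bearing carbon of the nitrone to one alkene carbon, and O5-C8 joins the oxygen to the other. C3-N7 drops to a single bond, and C9-C8 drops to a single bond. At the saddle point the reacting atoms form a ring of five atoms, in the endo arrangement. In the product `C[N:7]1[O:5][C@@H:8]2C[C@@H:9]2[C@H:3]1c1ccccc1F`, N7, O5, C8, C9 and C3 make up a five-membered ring, which shares the C9-C8 bond with a three-membered ring. Neither N7 nor O5 carries a formal charge there, and C3, C8 and C9 are drawn as stereocentres, each with one hydrogen.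

The barriers told here are electronic energies, all at B3LYP-D3(BJ)/def2-SVP; no structure was relaxed in a solvent model: each such model acts on the gas-phase geometries as they are; the zero of every barrier is the separated molecules. This step has a barrier of 5.3 kcal/mol in the gas phase and one of 6.4 kcal/mol in a conductor-like polarizable continuum model of toluene; the shift with the change of medium is +1.1 kcal/mol. Looking at all 489 counted steps of this class, the median shift of the barrier is +1.6 kcal/mol; eight of ten lie between +0.9 kcal/mol and +2.4 kcal/mol; this step belongs to those counted and lies within that span. With a further step of the class in view, its barrier in the gas phase plus 1.6 kcal/mol stands for the one in the conductor-like model of toluene, plus or minus 0.8 kcal/mol (so far does the span reach from its median); such a margin leaves the continuum model's own error aside. This step's barrier by the rule is 5.3 kcal/mol plus 1.6 kcal/mol, which is 6.9 kcal/mol, beside 6.4 kcal/mol computed in the conductor-like model of toluene, and that leaves 0.5 kcal/mol, inside the margin; without the 1.6 kcal/mol of the rule the gap is 1.1 kcal/mol.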